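The question: which bonds change in the step `C[C:5]1=[C:4](C)[C@@H:1]2[CH:7]=[C:6](C(F)(F)F)[C@H:2]1[C:3](=O)[O:11]2>>O=[C:3]=[O:11].C[c:5]1[cH:2][c:6](C(F)(F)F)[cH:7][cH:1][c:4]1C`, and what barrier belongs to it? As drawn, from left to right, this step is a retro-Diels-Alder loss of carbon dioxide from the bicyclic adduct of a 2-pyrone and an alkyne.

Two bonds must break, C2-C3 and C1-O11; what must be made is multiple bonding between atoms that are already joined in the reactant. The reactant is a bridged bicycle with C1 and C2 as its bridgeheads, each bearing one hydrogen. Three two-atom bridges link these bridgeheads. One bridge is the pair C4 and C5, joined by a double bond, with a methyl group on each carbon; C4 is bonded to C1, and C5 to C2. Another bridge is the pair C7 and C6, also joined by a double bond; C7 bears a hydrogen and is bonded to C1, while C6 bears the trifluoromethyl group and is bonded to C2. The remaining bridge is the lactone unit: C3 carries a carbonyl oxygen and is bonded to C2, and the ring oxygen O11 is bonded to C3 and to C1.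

C3, O11 and the carbonyl oxygen leave the bicycle as carbon dioxide, and O11-C3 rises to a double bond. In the carbon ring that remains, made up of C1, C7, C6, C2, C5 and C4, the four ring bonds at the bridgeheads, C2-C6, C2-C5, C7-C1 and C1-C4, gain double-bond character, while C6-C7 and C5-C4, double as drawn in the reactant, become bonds of the new ring. What is new in the second product is this six-membered ring as a benzene ring, with methyl groups on the neighbouring carbons C4 and C5, the trifluoromethyl group on C6, and hydrogens on C1, C2 and C7; C1 no longer bears oxygen, and C2 no longer bears a carbonyl carbon.

Counted from the reactant at its lowest located minimum; in this class one molecule passes through the saddle point; all at B3LYP-D3(BJ)/def2-SVP, geometries and harmonic frequencies too, as an ideal gas at 298.15 K and 1 atm. The Gibbs free energy of activation is the electronic barrier plus the changes in zero-point energy and thermal enthalpy, plus the entropy term, which is minus the temperature times the change in entropy. A correction of -2.4 kcal/mol leads from 16.3 kcal/mol in electronic energy to 13.9 kcal/mol in free energy. The entropy term alone comes to -0.7 kcal/mol: a single molecule keeps its translation and nearly all its rotation on the way to the saddle point. Over 163 counted reactions of the class: a median of -1.9 kcal/mol, -2.2 kcal/mol to -1.5 kcal/mol for four in five; here it lies under that range. Among these reactions a correction of -1.9 kcal/mol brought the electronic barrier to the one in free energy, within a margin of 0.4 kcal/mol, in at least four cases in five. What the median correction gives here, 14.4 kcal/mol, misses the computed 13.9 kcal/mol by 0.5 kcal/mol: outside the margin.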